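Take the frontier orbitals of the two molecules in this step, `CC(=O)[C:6]#[N+:4][O-:2].CN(C)C(=O)[C:5]#[N:9]>>CC(=O)[c:6]1[n:4][o:2][c:5](C(=O)N(C)C)[n:9]1`. Partner A is `CC(=O)[C:6]#[N+:4][O-:2]`, which bears O2, N4 and C6, and partner B is `CN(C)C(=O)[C:5]#[N:9]`, which bears C5 and N9. Partner A has the HOMO of partner A at -7.6 eV at B3LYP-D3(BJ)/def2-SVP and the LUMO of partner A at -2.3 eV at B3LYP-D3(BJ)/def2-SVP. Partner B has the HOMO of partner B at -7.5 eV at B3LYP-D3(BJ)/def2-SVP and the LUMO of partner B at -1.5 eV at B3LYP-D3(BJ)/def2-SVP. Which filled orbital faces which empty one across the narrower gap? The gap from the HOMO of partner A to the LUMO of partner B at B3LYP-D3(BJ)/def2-SVP, 6.2 eV, is larger than the gap from the HOMO of partner B to the LUMO of partner A at B3LYP-D3(BJ)/def2-SVP, 5.2 eV.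

As drawn, from left to right, this step is a 1,3-dipolar cycloaddition of a nitrile oxide to a nitrile.

What does the drawing demand? Two bonds form: C6-N9 joins the carbon end of partner A to the nitrogen of partner B, and O2-C5 joins the oxygen end of partner A to the carbon of partner B. The product is a five-membered ring. C6 carries an acetyl group, and C5 carries a dimethylamide group.

Does the path stop at an intermediate on its way to that ring? The path runs in one stage. The saddle point on this path has a single imaginary frequency of 406i cm-1. How do the two forming bonds share that motion? Of the stretching of the two forming bonds in the imaginary mode, C6-N9 makes up 69%.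

How far apart are the bonding atoms at the saddle point? The optimised structure has C6-N9 at 1.96 Å and O2-C5 at 2.32 Å at the transition state. For comparison, the product ring has C6-N9 measuring 1.38 Å at the product end of the path and O2-C5 measuring 1.35 Å.

How much bonding has developed at the saddle point? The charges are IAO charges and the bond orders are of Wiberg's kind, in the IAO basis, at B3LYP-D3(BJ)/def2-SVP. The structure holds C6-N9 with a bond order of 0.36 at the transition state and O2-C5 with a bond order of 0.18. C6-N9 has made 30% of its change in bond order, and O2-C5 has made 16% of its change in bond order. Along the path O2-C5 lags behind C6-N9.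

Where does the saddle point lie between the two ends of the path? The saddle point is early, and the two forming bonds have made 23% of their change in bond order on average at the transition state. Among the bonds already drawn in the partners, the calculation has N4-O2 with a bond order of 1.42, C6-N4 with a bond order of 2.02 and N9-C5 with a bond order of 2.59.

Does charge gather on the carbon atoms that are bonding? C6 carries -0.04 e on C6 at the reactant end of the path, and then 0.05 e on C6 at the transition state. C5 carries 0.10 e on C5 at the reactant end of the path, and then 0.12 e on C5 at the transition state.

Now the energy. What follows is electronic energy at M06-2X/def2-TZVP on geometries from B3LYP-D3(BJ)/def2-SVP in the gas phase wherever nothing else is named, with each barrier counted from the complex of the two partners. How high is the climb to the saddle point? The calculation gives a 21.7 kcal/mol barrier in electronic energy above the complex of the two partners at M06-2X/def2-TZVP//B3LYP-D3(BJ)/def2-SVP in the gas phase.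

And with a continuum around the molecules? Going from the gas phase to the SMD (solvation model based on density) continuum model of acetonitrile at B3LYP-D3(BJ)/def2-SVP, in electronic energy, raises the barrier, counted from the separated molecules, by 2.8 kcal/mol.

Where does the step end, once the ring has closed? The path ends with a reaction energy of -45.3 kcal/mol in electronic energy between the minima at the two ends of the path at M06-2X/def2-TZVP//B3LYP-D3(BJ)/def2-SVP in the gas phase.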